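`CC(=O)[N:5]=[S@@:4](C(C)C)[CH2:9][C:1](C)=[CH2:8]`

C8-N5 is the bond to be made and C9-S4 the bond to be broken in the labelled reaction `CC(=O)[N:5]=[S@@:4](C(C)C)[CH2:9][C:1](C)=[CH2:8]>>CC(=O)[N:5]([CH2:8][C:1](C)=[CH2:9])[S:4]C(C)C`. The step drawn here, read from left to right, is a [2,3] rearrangement of an allyl sulfilimine to an N-allyl sulfenamide. The left side shows the sulfilimine. Its sulfur atom, S4, carries an isopropyl group and the methylene carbon C9, has a double bond to N5 as drawn, and is drawn as a stereocentre. N5 carries an acetyl group as its other substituent. C9 is joined to C1, which bears a methyl group and has a double bond to the terminal methylene carbon C8. The right side shows the sulfenamide. Here N5 is bonded to three atoms: S4, the acetyl carbon and C8. S4 has two single bonds, one to N5 and one to the isopropyl group, and the drawing gives it no stereodescriptor. C1-C9 rises to a double bond, and C8-C1 drops to a single bond. C9, the carbon bonded to sulfur on the left, is the terminal methylene carbon of the alkene on the right, and C8, the alkene terminus on the left, is the methylene carbon bonded to nitrogen on the right. All energies are electronic energies in the gas phase; both levels are run on one set of geometries, from B3LYP-D3(BJ)/def2-SVP; each reaction energy is taken between the reactant and the product, each at its lowest located minimum. For this step the calculation gives a reaction energy of -21.6 kcal/mol at M06-2X/def2-TZVP and of -20.2 kcal/mol at ωB97M-V/def2-TZVP; that is a shift of +1.4 kcal/mol. For this class (70 counted steps), the shift has a median of +1.2 kcal/mol, eight of ten from +0.4 kcal/mol to +1.8 kcal/mol; among those counted, this step lies inside that span. For a further step of this class, the reaction energy at ωB97M-V/def2-TZVP is estimated as the one at M06-2X/def2-TZVP plus 1.2 kcal/mol, usually to within 0.8 kcal/mol, as far as that span reaches from the median; the margin tells how well the one level can stand in for the other in this class, not how accurate either is; a margin of more than half the median (0.8 kcal/mol on 1.2 kcal/mol) leaves the sign of the shift settled in eight cases of ten and its size open between +0.4 kcal/mol and +1.8 kcal/mol: what carries over is which way, not how far. For this step the rule yields -21.6 kcal/mol plus 1.2 kcal/mol, that is -20.4 kcal/mol; at ωB97M-V/def2-TZVP the calculation gives -20.2 kcal/mol; the two values lie 0.2 kcal/mol apart, inside the margin; taken over unchanged, the value at M06-2X/def2-TZVP would lie 1.4 kcal/mol from the one at ωB97M-V/def2-TZVP.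

How often such an estimate holds was counted on some computed cases of the class; for further cases it may hold less often.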